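The forecaster thought first of a formyl group changing its seat inside one molecule. The starting material is `[H]/[N:9]=[C:6](\N)N[NH:3][CH:7]=O` and the product is `N[C:6]1([NH:9][CH:7]=O)N[NH:3]1`. Reading the two drawings side by side gives the bookkeeping. The formyl carbon C7 sits on the hydrazide nitrogen N3 at the start and on N9 at the end. That means N3-C7 breaks and C7-N9 forms. N3 then bonds to the amidine carbon, and N3-C6 forms. This closes a three-membered ring made of C6, N3 and the neighbouring nitrogen. The double bond C6-N9 drops to a single bond.

The forecaster pictured a compact, bridged arrangement, with C7 expected to sit between N3 and N9 while N3 would lean toward C6. It reasoned that making the new amide at the migrating carbonyl should be the driving part of the motion, so the bond from C7 to N9 should already be fairly short at the top of the hill. Closing the small ring was expected to be the hardest motion and to finish at the end, so the forecaster guessed a longer distance for the bond from N3 to C6. The forecaster argued that the product should cost energy, since the amidine conjugation would be given up for a small ring with two nitrogens. From this it inferred that the saddle point should look like the product, that is, that it would be late. For the barrier the forecaster reasoned that an uncatalysed reorganisation of three bonds should be very costly.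

Now to the optimised saddle point. There the reacting atoms N3, C6, N9 and C7 form a ring of four atoms. The ring-closing contact is found as N3-C6 measuring 1.96 Å at the transition state, on its way to N3-C6 measuring 1.44 Å at the product end of the path. On this distance, the blind forecast of 1.85 Å for N3-C6 at the transition state is 0.11 Å shorter than the calculated value and counts as a hit. The new amide bond appears as C7-N9 measuring 1.51 Å, against C7-N9 measuring 1.37 Å at the product end of the path. The blind forecast of 1.60 Å for C7-N9 at the transition state is 0.09 Å longer than the calculated value and counts as a hit. The bond that is being given up starts as N3-C7 measuring 1.38 Å at the reactant end of the path and is found as N3-C7 measuring 2.06 Å at the transition state.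

Distances tell only part of how far each bond has come, and bond orders tell the rest. A word on definitions: charges are IAO charges and bond orders are Wiberg bond orders in the IAO basis, at B3LYP-D3(BJ)/def2-SVP. The calculation has C7-N9 with a bond order of 0.85 at the transition state and N3-C6 with a bond order of 0.27. The departing bond shows up as N3-C7 with a bond order of 0.36, and the former double bond as C6-N9 with a bond order of 1.29. Put as progress, C7-N9 has covered 72% of the way to its product bond order, and N3-C7 has covered 69% of the way to its product bond order. For the ring closure, N3-C6 has covered 27% of the way to its product bond order. In sequence, along the path N3-C6 lags behind C7-N9, and along the path the bonds change in one stage. The charges can be followed on the nitrogen that lets the formyl group go: it carries a charge of -0.25 e on N3 at the reactant end of the path and a charge of -0.53 e on N3 at the transition state. The receiving nitrogen carries a charge of -0.55 e on N9 at the reactant end of the path and a charge of -0.36 e on N9 at the transition state. Over all the bonds, on average the three forming and breaking bonds stand at 56% of their change in bond order. As to where the saddle point lies between the two ends, the blind forecast that the transition state would be late does not hold: the transition state is central.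

What remains is the height of the hill and the cost of the product. The convention for the energies is this: barriers are counted from the minimum at the reactant end of the path; unless something else is named they are given in electronic energy, in the gas phase, at M06-2X/def2-TZVP//B3LYP-D3(BJ)/def2-SVP. The product end of the path comes with a reaction energy of 19.0 kcal/mol in electronic energy between the minima at the two ends of the path at M06-2X/def2-TZVP//B3LYP-D3(BJ)/def2-SVP in the gas phase. Across the three methods, on the geometries optimised at B3LYP-D3(BJ)/def2-SVP, the saddle point's and those of the minima on both sides, the barrier in electronic energy above the minimum at the reactant end of the path in the gas phase comes to 64.6 kcal/mol at B3LYP-D3(BJ)/def2-SVP, 63.6 kcal/mol at ωB97M-V/def2-TZVP and 65.5 kcal/mol at M06-2X/def2-TZVP. Concerning that height, the blind forecast of 52.0 kcal/mol for the barrier in electronic energy above the minimum at the reactant end of the path at M06-2X/def2-TZVP//B3LYP-D3(BJ)/def2-SVP in the gas phase lies 13.5 kcal/mol under the calculated value.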